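`O=c1o[cH:8][cH:1][cH:6][cH:7]1.CO/[CH:5]=[CH:2]/C#N>>CO[C@@H:5]1[C@@H:8]2OC(=O)[C@@H:7]([CH:6]=[CH:1]2)[C@H:2]1C#N`

`O=c1o[cH:8][cH:1][cH:6][cH:7]1.N#C/[CH:2]=[CH:5]/Cl>>N#C[C@H:2]1[C@@H:7]2C(=O)O[C@@H:8]([CH:1]=[CH:6]2)[C@@H:5]1Cl`

One class holds both reactions shown: taken from left to right as drawn, either one is a Diels-Alder reaction of a 2-pyrone with an alkene.

Both members share one partner on the left-hand side, the pyrone, whose ring runs from the carbonyl carbon through C7, C6, C1 and C8 to the ring oxygen. The other molecule on the left-hand side of each member is an alkene, with C2 and C5 as its doubly bonded carbons and a cyano group on C2. The right-hand side of each member is a single molecule, a bicyclic lactone. Two bonds form, the same in both members: C7-C2 and C8-C5. They close a new six-membered carbon ring of C7, C6, C1, C8, C5 and C2, bridged between C7 and C8 by the carbonyl carbon and the oxygen of the lactone. C2-C5, C7-C6 and C1-C8 each drop to a single bond, and C6-C1 rises to a double bond. One group is changed, the one on C5: a methoxy group, bonded through its oxygen, in the methoxy member, and a chlorine atom in the chloro member. On both sides this group sits directly on C5, an atom whose bonds change: on the left-hand side an alkene carbon, on the right-hand side a ring carbon bonded to C8.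

The same structures, those optimised at B3LYP-D3(BJ)/def2-SVP, are used at both levels; for both members the reaction energy is taken between the separate, relaxed molecules of the two sides, right-hand side less left-hand side; lower means more negative or less positive, and a lower member is named only where the two differ by more than 1.0 kcal/mol; the reaction energies compared are electronic ones, for the gas phase.

At B3LYP/def2-SVP the reaction energy of the methoxy member is -5.5 kcal/mol and that of the chloro member -12.2 kcal/mol, so that the chloro member lies 6.7 kcal/mol lower.

The methoxy member's reaction energy at B3LYP-D3(BJ)/def2-SVP amounts to -14.6 kcal/mol, the chloro member's to -21.8 kcal/mol; the two differ by 7.2 kcal/mol, with the chloro member the lower.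

The difference, the chloro member's reaction energy less the methoxy member's, is what a formal exchange would cost or give: the chloro member's reaction forwards together with the methoxy member's backwards.

The shifts from B3LYP/def2-SVP to B3LYP-D3(BJ)/def2-SVP are -9.1 kcal/mol (the methoxy member) and -9.6 kcal/mol (the chloro member): the difference goes from -6.7 kcal/mol to -7.2 kcal/mol, a change of 0.5 kcal/mol.

In this class, where 168 pairs of 123 reactions are counted, a pair's difference changes by a median of 0.7 kcal/mol, against 9.7 kcal/mol for a reaction energy alone, both as sizes; in eight pairs out of ten the change is 1.2 kcal/mol or less; of 125 pairs with a lower member at B3LYP/def2-SVP, that member is still the lower at B3LYP-D3(BJ)/def2-SVP in 107, the other one in none, and the call is too close in 18; this pair is one of the pairs counted for the class.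

If a pair is a new one of this class, the difference at B3LYP-D3(BJ)/def2-SVP can be put equal to the one at B3LYP/def2-SVP, a rule that is off by 1.2 kcal/mol or less eight times out of ten; the ranking is kept in 107 of 125 ranked pairs; single reaction energies are shifted at least twice as much, 9.7 kcal/mol against 0.7 kcal/mol in the median; the counts compare one setting with the other and give no verdict on either level.

Held against that rule, this pair's difference changes by 0.5 kcal/mol, within the rule's 1.2 kcal/mol; the chloro member stays the lower member, at B3LYP/def2-SVP and at B3LYP-D3(BJ)/def2-SVP.

How often such an estimate holds was counted on some computed cases of the class; for further cases it may hold less often.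

B3LYP-D3(BJ)/def2-SVP puts the reaction energies too high: on the same geometries ωB97M-V/def2-TZVP gives -21.7 kcal/mol for the methoxy member and -27.8 kcal/mol for the chloro member.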